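`C[S:3]Cc1ccc(Cl)cc1.COC(=O)[CH2:5][Br:8]`

On sulfur S3 of `CSCc1ccc(Cl)cc1` sit a methyl group and a benzyl group, whose ring carries a chlorine para to the benzylic carbon. The carbon C5 of `COC(=O)[CH2:5][Br:8]` is a methylene group between the ester group and the bromine Br8. The reaction as drawn is `C[S:3]Cc1ccc(Cl)cc1.COC(=O)[CH2:5][Br:8]>>COC(=O)[CH2:5][S@+:3](C)Cc1ccc(Cl)cc1.[Br-:8]`. Across the arrow, S3 carries a positive formal charge and three carbons, and Br8 stands alone as bromide. S3-C5 forms and C5-Br8 breaks. As drawn, from left to right, this step is a bimolecular alkylation of a sulfide by an alkyl halide to a sulfonium salt.

The forecaster reasoned that S3 would attack C5 from the side opposite Br8. The forecaster pictured a concerted displacement through a single transition state with no intermediate, and it expected a path in one stage. The forecaster argued that S3-C5 would have to change before C5-Br8, since the separation of charge would be costly until the medium and the carbonyl could take it up. The transition state was expected to stand central on the path. The forecaster reasoned that the carbonyl should stabilize the flattening carbon C5 and that bromine should be a good leaving group; it also guessed a figure for the barrier above the complex.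

How many stages does the path have? The blind forecast that the path would run in one stage holds: the path has a single stage.

What follows is electronic energy at B3LYP-D3(BJ)/ma-def2-SVP (with p functions on hydrogen) in a conductor-like polarizable continuum model of acetonitrile wherever nothing else is named, with each barrier counted from the complex of the two partners; the geometries were optimised in that medium too. Charges are IAO charges and bond orders are Wiberg bond orders in the IAO basis. Start with the two bonds at C5, S3-C5 and C5-Br8. 23% into the stretch of the path in which the bonds change, the electronic energy at B3LYP-D3(BJ)/ma-def2-SVP (with p functions on hydrogen) in a conductor-like polarizable continuum model of acetonitrile stands at 8.6 kcal/mol above the complex of the two partners; S3-C5 is 2.70 Å long (bond order 0.15), C5-Br8 is 2.24 Å long (0.73).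

Where does the transition state lie? The transition state comes at 49% of the stretch of the path in which the bonds change. The blind forecast that the transition state would be central holds: judged by how far the bond changes have come at the transition state, 48% on average (under 40% early, over 60% late), the transition state is central; the per cent of the stretch says where it lies on the way, which is another measure.

How high is the barrier? The calculation gives a barrier of 19.7 kcal/mol in electronic energy above the complex of the two partners at ωB97M-V/def2-TZVP//B3LYP-D3(BJ)/ma-def2-SVP (with p functions on hydrogen) in a conductor-like polarizable continuum model of acetonitrile. Beside it stands a barrier of 12.7 kcal/mol in electronic energy above the complex of the two partners at B3LYP-D3(BJ)/ma-def2-SVP (with p functions on hydrogen) in a conductor-like polarizable continuum model of acetonitrile. The blind forecast of 17.0 kcal/mol for the barrier in electronic energy above the complex of the two partners at B3LYP-D3(BJ)/ma-def2-SVP (with p functions on hydrogen) in a conductor-like polarizable continuum model of acetonitrile was 4.3 kcal/mol too high.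

In what sequence do S3-C5 and C5-Br8 change? S3-C5 is half changed at 56% of the stretch of the path in which the bonds change. C5-Br8 is half changed at 45% of that stretch. The blind forecast that S3-C5 would change before C5-Br8 along the path has the numbers leaning against it: they put C5-Br8 ahead, though not by enough on every measure for a firm call.

Back to the two bonds at C5, S3-C5 and C5-Br8. 74% into the stretch of the path in which the bonds change, the electronic energy at B3LYP-D3(BJ)/ma-def2-SVP (with p functions on hydrogen) in a conductor-like polarizable continuum model of acetonitrile stands at 7.9 kcal/mol above the complex of the two partners; S3-C5 is 2.17 Å long (bond order 0.69), C5-Br8 is 2.75 Å long (0.17).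

The point at 74% of that stretch is not the path's end: its energy stands 13.3 kcal/mol above the minimum at the product end of the path. The calculation finds a reaction energy in electronic energy between the minima at the two ends of the path at B3LYP-D3(BJ)/ma-def2-SVP (with p functions on hydrogen) in a conductor-like polarizable continuum model of acetonitrile that comes to -5.4 kcal/mol.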